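The forecaster pictured a negative carbon held right next to a positive sulfur, a pair of charges that should want to cancel.

The step as drawn is `C[S@@+:4]([CH2:5][C:8](N1CCCC1)=[CH2:3])[CH2-:7]>>C[S:4][CH2:7][CH2:3][C:8](N1CCCC1)=[CH2:5]`. As drawn, from left to right, this step is a [2,3]-sigmatropic rearrangement of an allylic sulfonium or ammonium ylide.

Reading the drawing from the left, S4 carries the positive charge and three carbons: a methyl group, C7 with the negative charge, and C5. C5 is joined to C8, which holds the pyrrolidine ring through its nitrogen and has the double bond to C3. On the right, C3-C7 forms and C5-S4 breaks. C8-C5 gains double-bond character and C3-C8 drops to a single bond. The sulfur ends up uncharged, holding its methyl group and C7. The reacting atoms form a ring of five atoms at the transition state: S4, C5, C8, C3 and C7.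

The forecaster reasoned that a neutral product should release a great deal of energy in the gas phase. It concluded that the transition state would be early and would look like the reactant. It expected both C3-C7 and C5-S4 to be still long at that point. The forecaster pictured C3-C7 as the long contact of a carbanion reaching an alkene. It expected C5-S4 to be stretched beyond its normal value. The forecaster thought the pyrrolidine group on C8 would push electron density onto C3 and slow the attack slightly. It judged that the same group should also help the developing allylic system, and that the net effect on the barrier would be small. The forecaster expected an easy climb overall.

Now to the computed structures, starting with the bond that has to let go. The optimised reactant has C5-S4 at 2.02 Å at the reactant end of the path. Next comes C5-S4 at 2.33 Å at the transition state. The forecast of 2.30 Å for C5-S4 was 0.03 Å too short, which counts as a hit.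

The new bond gets the same treatment. The finished product has C3-C7 at 1.54 Å at the product end of the path. Set against that stands C3-C7 at 2.84 Å at the transition state. The forecast of 2.35 Å for C3-C7 was 0.49 Å too short.

Lengths tell a chemist where the atoms sit, and bond orders tell how much of each bond is there. Bond orders are Wiberg bond orders in the IAO basis and charges are IAO charges, at B3LYP-D3(BJ)/def2-SVP. For the two bonds drawn as forming and breaking, the calculation has a bond order of 0.19 for C3-C7 at the transition state and a bond order of 0.37 for C5-S4. The carbon chain and the link from sulfur to its ylide carbon come in with a bond order of 1.24 for C8-C5, a bond order of 1.57 for C3-C8 and a bond order of 1.38 for S4-C7.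

The charges on that same sulfur and carbon are worth a look as well. The starting material has 0.69 e on S4 at the reactant end of the path and -0.75 e on C7. Then come 0.56 e on S4 at the transition state and -0.63 e on C7.

How far has each bond travelled on its way to the product? For the new bond, C3-C7 has covered 14% of the way to its product bond order. The bond to sulfur gives a second figure: C5-S4 has covered 40% of the way to its product bond order. Comparing the pair, at the transition state, C5-S4 is further along than C3-C7. In one figure for both, the two forming and breaking bonds have made 27% of their change in bond order on average at the transition state. On the look of the transition state: the blind forecast that the transition state would be early holds: this is an early transition state.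

What a chemist wants in the end is the energy. Energies are given in electronic energy at ωB97M-V/def2-TZVP//B3LYP-D3(BJ)/def2-SVP in the gas phase and a barrier is counted from the minimum at the reactant end of the path, unless something else is named. For the whole step the calculation has a reaction energy of -54.3 kcal/mol in electronic energy between the minima at the two ends of the path at ωB97M-V/def2-TZVP//B3LYP-D3(BJ)/def2-SVP in the gas phase.

Ahead of the height of the barrier comes the effect of the surroundings. The barrier, counted from the reactant at its lowest located minimum, rises by 1.3 kcal/mol on the way from the gas phase into the SMD (solvation model based on density) continuum model of acetonitrile, at B3LYP-D3(BJ)/def2-SVP, in electronic energy. The barrier, counted from the reactant at its lowest located minimum, moves by 0.3 kcal/mol on the way from the gas phase into the SMD (solvation model based on density) continuum model of toluene, at B3LYP-D3(BJ)/def2-SVP, in electronic energy: the two values count as about the same.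

Now the height itself, method by method. With the saddle point and the minima on both sides kept as optimised at B3LYP-D3(BJ)/def2-SVP, the barrier in electronic energy above the minimum at the reactant end of the path in the gas phase comes to 1.7 kcal/mol at B3LYP-D3(BJ)/def2-SVP, 3.5 kcal/mol at B3LYP-D3(BJ)/def2-TZVP, 6.2 kcal/mol at M06-2X/def2-TZVP, 3.4 kcal/mol at PBE0-D3(BJ)/def2-SVP and 7.0 kcal/mol at ωB97M-V/def2-TZVP. The blind forecast of 13.0 kcal/mol for the barrier in electronic energy above the minimum at the reactant end of the path at ωB97M-V/def2-TZVP//B3LYP-D3(BJ)/def2-SVP in the gas phase was 6.0 kcal/mol too high.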